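`C[Se@@:7](=[O:8])[CH2:2]/[CH:4]=[CH:6]/c1ccccn1`

The ring of atoms in which the bonds change has five members at the saddle point, namely C2, C4, C6, O8 and Se7, and the reaction that passes through it is `C[Se@@:7](=[O:8])[CH2:2]/[CH:4]=[CH:6]/c1ccccn1>>C[Se:7][O:8][C@@H:6](c1ccccn1)[CH:4]=[CH2:2]`. The reactant, `C[Se@@:7](=[O:8])[CH2:2]/[CH:4]=[CH:6]/c1ccccn1`, is an allylic selenoxide. Its selenium, Se7, carries three groups as drawn: a methyl group, the oxygen O8 through a double bond, and the methylene carbon C2. From C2 the chain runs to C4, and C4 is joined to C6 by a double bond drawn trans. C6 carries one hydrogen and a pyridine ring, attached through the ring carbon next to the nitrogen. The product, `[CH2:2]=[CH:4][C@@H:6]([O:8][Se:7]C)c1ccccn1`, holds the same atoms in a different connection. C6 now carries O8, its hydrogen, the pyridine ring and C4, while C4 and C2 make up a terminal vinyl group. O8 links C6 to Se7, and Se7 keeps its methyl group. The step drawn here, read from left to right, is a [2,3]-sigmatropic rearrangement of an allylic sulfoxide or selenoxide (the Mislow-Evans type).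

Five bonds change, all among the five labelled atoms: one forms, one breaks, and three change their order. C6-O8 forms, which gives the oxygen on selenium a bond to the carbon at the other end of the allyl chain. C2-Se7 breaks, and the methylene end is freed from selenium. C4-C2 rises to a double bond, C6-C4 drops to a single bond, and Se7-O8 drops to a single bond. The allyl unit is joined to selenium through C2 in the reactant and to oxygen through C6 in the product. No atom enters or leaves, and no hydrogen changes its place. Of the reacting atoms, Se7 bears the methyl group and C6 bears the pyridine ring, whose nitrogen stands two bonds from C6. C2 bears two hydrogens and C4 bears one, on both sides of the reaction. The pyridine ring stays unchanged from left to right and holds none of the changing bonds. The drawing marks a stereocentre at Se7 in the reactant and at C6 in the product.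

A bond's progress is the share made of its change in Wiberg bond order from end to end of the path; the energies, electronic, in the gas phase, at B3LYP-D3(BJ)/def2-SVP, count from the minimum at the reactant end of the path. This step's barrier is 8.4 kcal/mol and its reaction energy -12.1 kcal/mol. The saddle point in numbers: C6-O8 2.12 Å (bond order 0.32) and C2-Se7 2.61 Å (bond order 0.33). At the saddle point the two forming and breaking bonds have come 44% of their way on the mean; its class, 43 steps computed alike, has a median of 45%, with eight of ten from 39% to 48%: this step lies inside that span. These steps split at their median reaction energy, -10.6 kcal/mol: the more downhill half has its saddle points at a median of 42%, the other half at 47%: in this class the bonds have come less far at the saddle points of the more downhill steps; this step is of the more downhill half. Over 116 classes computed alike the classes' saddle points lie at a median of 27% in the most downhill third of the classes, by their median reaction energies (-107.7 kcal/mol to -31.9 kcal/mol), of 40% in the middle third and of 51% in the third at the uphill end (-6.0 kcal/mol to +37.8 kcal/mol); this step's class, at -10.6 kcal/mol, stands in the middle third; for related steps textbooks know this direction, the more downhill the earlier the saddle point, as the Hammond postulate. On a next step of this step's class allow for 6 points to either side of the class's median: eight of ten or more of its steps lie within that; less far the more downhill that next step is. With the geometries unchanged, a better level, ωB97M-V/def2-TZVP, gives this step a barrier of 16.9 kcal/mol. At ωB97M-V/def2-TZVP the median reaction energy for this step's class would be about -2 kcal/mol in place of -10.6 kcal/mol.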